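Which bonds have to be made and broken in the step `O=[N+]([O-])c1cccc(/[CH:8]=[CH:5]\[CH2:1][SiH3:2])c1>>O=[N+]([O-])c1cccc([C@@H:8]([CH:5]=[CH2:1])[SiH3:2])c1`, and what barrier does the calculation give it?

The step drawn here, read from left to right, is a 1,3-silyl shift of an allylsilane.

Si2-C8 has to be made and Si2-C1 has to be broken. The two atoms at the ends of these bonds, C1 and C8, are linked through C5, and the three carbons form one chain. In the reactant, C5-C8 is the double bond of that chain and C1-C5 is a single bond. C1 is a methylene carbon and bears the silyl group through Si2, a silicon atom with three hydrogens. C5 bears one hydrogen. C8 bears one hydrogen and a benzene ring, and that ring carries a nitro group meta to the ring carbon attached to C8. The double bond is drawn cis: the ring on C8 and C1 on C5 stand on the same side of it.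

Reactant and product are isomers, and no atom enters or leaves. The silicon keeps its three hydrogens, each carbon of the chain keeps its own hydrogens, and the ring and its nitro group stand unchanged on both sides of the arrow. Si2 exchanges C1 for C8 as its carbon partner. In the same step, C1-C5 rises to a double bond and C5-C8 drops to a single bond.

The product has a new terminal double bond, with C1 as its methylene end. C8 now bears hydrogen, the ring, Si2 and C5, four different groups, and it is drawn as a stereocentre of one defined configuration.

Electronic energies in the gas phase, barriers from the reactant at its lowest located minimum; both levels on geometries from B3LYP-D3(BJ)/def2-SVP.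

46.1 kcal/mol at M06-2X/def2-TZVP, 48.0 kcal/mol at ωB97M-V/def2-TZVP: this step's barrier moves by +1.9 kcal/mol between the two.

Among the 138 steps of its class computed alike the median move is +1.5 kcal/mol; between +1.1 kcal/mol and +2.0 kcal/mol lie eight of ten: this step lies inside that span.

For a next step of this class computed alike: add the class's median to the barrier at M06-2X/def2-TZVP and allow for 0.5 kcal/mol: in eight of ten or more of these steps the sum lay that near the barrier at ωB97M-V/def2-TZVP.

For this step too the sum came within the allowance: 47.6 kcal/mol, 0.4 kcal/mol from its barrier at ωB97M-V/def2-TZVP; with nothing added the two barriers lie 1.9 kcal/mol apart; this step is itself among the 138 steps counted.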